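Question: for the exchange `N[N:8](O)[CH2:7]N.C[CH3:6]>>C[CH2:6][CH2:7]N.N[NH:8]O`, what did a forecast made from the structures alone say about the barrier, about the two breaking bonds at the saddle point and about the position of the transition state, and what does the calculation give on each item?

The forecaster could see the two reactants, `N[CH2:7][N:8](N)O` and `C[CH3:6]`, the two products, `C[CH2:6][CH2:7]N` and `N[NH:8]O`, and the list of bonds that change. It could see no energy, no length and no bond order. The drawn structures say this much. In the reactants N8 carries an amino group, a hydroxyl group and the methylene carbon C7, which in turn carries an amino group; C6 is one carbon of ethane and H6 is one of its hydrogens. Between reactants and products C6-H6 breaks and C7-N8 breaks. C7-C6 forms and N8-H6 forms. The four reacting atoms make a ring of four at the saddle point.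

The forecaster reasoned that two sigma bonds would be partly broken and two partly made at once in this ring. It reasoned that the hydrogen would have to be handed over sideways between two centres that should also line up for a separate bond formation. The forecaster argued that neither breaking bond would bring a pi system or a lone pair to stabilise the ring of partial bonds, so the barrier should be very high; it was mistaken about the lone pair, since N8 carries one. The forecaster thought that the amino and hydroxyl groups on N8 would weaken C7-N8 through lone-pair repulsion, and that the amino group on C7 would give that carbon some support as it detaches. The weakened bond was therefore expected to be clearly extended at the saddle point. C6-H6 was expected to be stretched but to remain substantial, since the forecaster judged it an ordinary primary bond of an alkane. With both old bonds and both new bonds pictured at a like stage, the forecaster concluded that the transition state would be central.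

Now the calculation, geometry first. The saddle point shows C7-C6 at 2.44 Å and N8-H6 at 1.52 Å and C6-H6 at 1.26 Å and C7-N8 at 3.16 Å at the transition state. A word on the electronic measures used next: the bond orders are of Wiberg's kind, in the IAO basis and the charges are IAO charges, at B3LYP-D3(BJ)/def2-SVP on the data set's geometries. For the two breaking bonds, the bond order of C6-H6 at the transition state, 0.59, is larger than that of C7-N8, 0.17. For the two forming bonds, the bond order of N8-H6 at the transition state, 0.32, is larger than that of C7-C6, 0.24. On how far each breaking bond has changed: C6-H6 stands at 39% of its change in bond order at the transition state, and C7-N8 stands at 81% of its change in bond order. The two old bonds are thus less alike in stage than the forecaster pictured, with C7-N8 further along. For the ring as a whole, on average the four forming and breaking bonds stand at 45% of their change in bond order. The calculation also gives a synchronicity of 0.73 at the transition state.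

The energies need a convention: unless something else is named, an energy here is an electronic energy at B3LYP-D3/TZVP in the gas phase, and a barrier is counted from the separate reactants, each as the data set optimised it on its own. The energies are the RGD1 data set's own, at B3LYP-D3/TZVP; the set assigned the saddle point to this reaction with a trained classifier and reports no path followed from it at a DFT level; bond orders and charges are ours, at B3LYP-D3(BJ)/def2-SVP on the data set's geometries. For the forward direction the calculation gives a barrier in electronic energy at B3LYP-D3/TZVP in the gas phase (above the separate reactants, each as the data set optimised it on its own) that comes to 78.5 kcal/mol. Between the two sides it gives a reaction energy in electronic energy at B3LYP-D3/TZVP in the gas phase (between the molecules of the two sides, each as the data set optimised it on its own) that comes to 8.6 kcal/mol. For the way back it gives a reverse barrier in electronic energy at B3LYP-D3/TZVP in the gas phase (above the separate products, each as the data set optimised it on its own) that comes to 69.9 kcal/mol.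

The verdicts follow, item by item. On the barrier: the blind forecast of 76.0 kcal/mol for the barrier in electronic energy at B3LYP-D3/TZVP in the gas phase (above the separate reactants, each as the data set optimised it on its own) was 2.5 kcal/mol too low. On the bond from carbon to hydrogen: the blind forecast of 1.35 Å for C6-H6 at the transition state was 0.09 Å too long, which counts as a hit. On the bond from carbon to nitrogen: the forecast of 2.02 Å for C7-N8 was 1.14 Å too short. On the position of the saddle point: the blind forecast that the transition state would be central holds: the transition state is central.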